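The first thing the eye lands on in `CC(=O)[N-:5][N+:6](C)=[CH2:4].O=C(C(F)(F)F)[CH:9]=[CH2:7]>>CC(=O)[N:5]1[N:6](C)[CH2:4][C@H:9](C(=O)C(F)(F)F)[CH2:7]1` is N5, the nitrogen drawn with a negative charge, which carries the acetyl group and sits next to the positively charged N6. As drawn, from left to right, this step is a 1,3-dipolar cycloaddition of an azomethine imine to an alkene. Partner A is `[CH2:4]=[N+:6](C)[N-:5]C(C)=O`, which bears C4, N5 and N6, and partner B is `[CH2:7]=[CH:9]C(=O)C(F)(F)F`, which bears C7 and C9. N6 carries a methyl group and is double-bonded to C4, the methylene end of partner A. In partner B the ketone with its trifluoromethyl group stands on C9, and C7 is the bare methylene end of the double bond. Two bonds form, C4-C9 and N5-C7. C4-N6 drops to a single bond, and C9-C7 drops to a single bond. The drawn product has a five-membered ring.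

The forecaster reasoned that N5 would be the nucleophilic end of the dipole. It thought the acetyl group would temper that end somewhat and leave the polarization intact. C4 was thought to be the electrophilic end. The forecaster argued that the trifluoromethyl ketone would make C7 very electrophilic. It concluded that N5 should pair with C7 and that this bond should be well advanced at the transition state. The forecaster expected C4-C9 to trail and to stay considerably longer. The forecaster judged that the strong pull of the ketone and the high-lying filled orbital of the dipole would give a low barrier. Since closing the ring should release considerable energy, the transition state should come early, with both forming bonds still long.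

The path here runs through the exo transition state, with the ketone carbonyl s-cis to the C9-C7 double bond. How close are the reacting ends at that point? The optimised structure has N5-C7 measuring 2.10 Å at the transition state. The forecast of 2.10 Å for N5-C7 was exactly right, which counts as a hit. The carbon end of the ring stands apart, with C4-C9 measuring 2.63 Å. The forecast of 2.45 Å for C4-C9 was 0.18 Å too short. For scale, the finished ring has C4-C9 measuring 1.57 Å at the product end of the path and N5-C7 measuring 1.47 Å.

Distances alone give a rough view of how much bonding has set in. By bond order is meant the Wiberg bond order in the IAO basis, by charge the IAO charge, at B3LYP-D3(BJ)/def2-SVP. The bond order of C4-C9 at the transition state, 0.15, is smaller than that of N5-C7, 0.36. The two drawn double bonds stand at a C4-N6 bond order of 1.56 at the transition state and a C9-C7 bond order of 1.50. How far have the forming bonds come along their way? C4-C9 has covered 13% of the way to its product bond order, and N5-C7 has covered 31% of the way to its product bond order. On average the two forming bonds stand at 22% of their change in bond order, and the calculation assigns a synchronicity of 0.60 at the transition state. The blind forecast that the transition state would be early holds: the saddle point is early.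

Where does the charge go on the way there? Partner A has given up 0.21 e of charge at the transition state, and partner B has taken up 0.21 e of charge at the transition state.

That leaves the energies, the figures a chemist planning this step would ask for. The setting, unless another is named: electronic energy, ωB97M-V/def2-TZVP//B3LYP-D3(BJ)/def2-SVP, the gas phase, with a barrier measured from the separated molecules. Over the whole step the calculation has a reaction energy of -47.7 kcal/mol between the separate, relaxed molecules of the two sides, in electronic energy at ωB97M-V/def2-TZVP//B3LYP-D3(BJ)/def2-SVP in the gas phase. How high is the climb on the way? The climb comes out as a barrier of 3.4 kcal/mol above the complex of the two partners, in electronic energy at ωB97M-V/def2-TZVP//B3LYP-D3(BJ)/def2-SVP in the gas phase. Beside it stands a barrier of 1.7 kcal/mol above the separated molecules, in electronic energy at ωB97M-V/def2-TZVP//B3LYP-D3(BJ)/def2-SVP in the gas phase. The blind forecast of 9.5 kcal/mol for the barrier in electronic energy above the separated molecules at ωB97M-V/def2-TZVP//B3LYP-D3(BJ)/def2-SVP in the gas phase was 7.8 kcal/mol too high.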